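Student: When the silyl azide `C[Si](C)(C)N=[N+]=[N-]` adds to nitroethene `C=C[N+](=O)[O-]`, what happens to the bonds on the way to the ring, and how high is the hill?

Tutor: Start with the ring of atoms in which everything happens. With labels, the azide is `C[Si](C)(C)[N:8]=[N+:7]=[N-:4]` and the alkene is `O=[N+]([O-])[CH:9]=[CH2:2]`. The three nitrogens N8, N7 and N4 form a chain, and the two alkene carbons C9 and C2 are joined to each other. At the transition state the reacting atoms form a ring of five atoms: N8, N7, N4, C2, C9.

Now read off the product, `C[Si](C)(C)[N:8]1[N:7]=[N:4][CH2:2][C@@H:9]1[N+](=O)[O-]`. N8 carries the trimethylsilyl group, and C9 carries the nitro group. N8-C9 forms. At the other end of the azide, N4-C2 forms, and C2 is the methylene end of the alkene. Those are the two new bonds. Inside the alkene, C9-C2 drops to a single bond. In the azide chain, N8-N7 drops to a single bond. The silyl-bearing nitrogen thus ends up next to the nitro-bearing carbon in a five-membered ring.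

That leaves questions which the drawings cannot answer. How long are the two new bonds at the start and at the end of the stretch in which the bonds change? Where in that stretch does the transition state lie? Does the path have one stage or several? And how high is the barrier?

Two conventions come beforehand. On energies: barriers are counted from the complex of the two partners; unless something else is named they are given in electronic energy, in the gas phase, at B3LYP-D3(BJ)/def2-SVP. On bonding: by bond order is meant the Wiberg bond order in the IAO basis, by charge the IAO charge.

Look at the reactant end, and there at the two gaps between the azide ends and the alkene carbons. In the calculation, 3% into the stretch of the path in which the bonds change, the electronic energy at B3LYP-D3(BJ)/def2-SVP in the gas phase stands at 7.2 kcal/mol above the complex of the two partners; N8-C9 is 2.52 Å long (bond order 0.06), N4-C2 is 2.52 Å long (0.07).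

The next thing to ask is where the top of the hill stands. Here the transition state comes at 50% of the stretch of the path in which the bonds change, and judged by how far the bond changes have come, the transition state is central.

What about the course of each new bond by itself? For the bond at the silyl-bearing nitrogen, N8-C9 reaches half of its change at 62% of the stretch of the path in which the bonds change. For the bond at the terminal nitrogen, N4-C2 reaches half of its change at 52% of that stretch. As for the shape of the whole course, along the path the bonds change in one stage.

Now go to the product end and look at the same two contacts, which by then are ring bonds. The computed path shows that 98% into the stretch of the path in which the bonds change, the electronic energy at B3LYP-D3(BJ)/def2-SVP in the gas phase stands at 7.6 kcal/mol below the complex of the two partners; N8-C9 is 1.57 Å long (bond order 0.93), N4-C2 is 1.52 Å long (0.97).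

Last comes the height of the hill itself. The path's own top corresponds to a barrier in electronic energy above the complex of the two partners at B3LYP-D3(BJ)/def2-SVP in the gas phase that comes to 20.5 kcal/mol. On the same geometries, the second level of theory yields a barrier in electronic energy above the complex of the two partners at ωB97M-V/def2-TZVP//B3LYP-D3(BJ)/def2-SVP in the gas phase that comes to 23.9 kcal/mol.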